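The starting structure, `[H]/[N:4]=[C:10](\C)[N:5]=[C:8](C)C`, is an open chain with two carbon-nitrogen double bonds. N4 carries a hydrogen and is doubly bonded to C10. C10 bears a methyl group and is singly bonded to N5. N5 in turn is doubly bonded to C8, and C8 carries two methyl groups. Three ways onward have been followed from this chain.

On path 3 the two ends of the four-atom unit meet: `[H]/[N:4]=[C:10](\C)[N:5]=[C:8](C)C>>C[C:8]1(C)[N:5]=[C:10](C)[NH:4]1`. C8-N4 forms, and a ring of four atoms with two nitrogens results. In the drawn structures C8-N5 drops to a single bond, C10-N4 drops to a single bond, and C10-N5 rises to a double bond. No atom leaves the molecule.

On path 1 a methyl group moves: `[H]/[N:4]=[C:10](\C)[N:5]=[C:8](C)[CH3:6]>>C[C-:8]=[N+:5]=[C:10](C)[NH:4][CH3:6]`. C6-C8 breaks and C6-N4 forms. The product as drawn carries a formal negative charge on C8 and a formal positive charge on N5.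

On path 2 the molecule splits: `[H]/N=[C:10](/[N:5]=[C:8](C)[CH3:6])[CH3:1]>>[CH4:1].C[C:8]([N:5]=[C:10]=N)=[CH2:6]`. C1-C10 breaks, C6-H6 breaks and C1-H6 forms. The methyl group on C10 leaves as methane with a hydrogen taken from C6. The fragment that remains has a double bond at C6-C8, while C8-N5 drops to a single bond and C10-N5 rises to a double bond.

From the structures alone, the forecaster reasoned that the ring closure moves electrons within the chain with no departing group and no separated charge. It should therefore need the smallest activation of the three, the forecaster argued. The forecaster thought that the loss of methane avoids charge through its cyclic hydrogen transfer, but that it would have to break a carbon-carbon bond and a carbon-hydrogen bond in one step. This route was expected to come second. The forecaster judged that a methyl group migrates poorly, and that the charge-separated product would give the shift no help. The methyl shift was expected to demand the greatest activation.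

For the energies a convention is needed: unless something else is named, an energy here is an electronic energy at ωB97M-V/def2-TZVP on geometries from B3LYP-D3(BJ)/def2-SVP in the gas phase, and a barrier is counted from the minimum at the reactant end of the path. On the ranking of the three routes, the blind forecast that the barriers would rise in the order path 3, path 2 and path 1 holds: in rising order of the barrier in electronic energy above the minimum at the reactant end of the path at ωB97M-V/def2-TZVP//B3LYP-D3(BJ)/def2-SVP in the gas phase: path 3, 34.3 kcal/mol; path 2, 80.0 kcal/mol; path 1, 99.0 kcal/mol.

The span of these values is a range of 64.7 kcal/mol between the lowest and the highest value of the barrier in electronic energy above the minimum at the reactant end of the path at ωB97M-V/def2-TZVP//B3LYP-D3(BJ)/def2-SVP in the gas phase in the series. For the lowest pair, the barrier in electronic energy above the minimum at the reactant end of the path at ωB97M-V/def2-TZVP//B3LYP-D3(BJ)/def2-SVP in the gas phase of path 3 lies 45.7 kcal/mol below that of path 2. The geometry's own level can be asked as well. There the ring closure has a barrier on path 3 of 35.0 kcal/mol in electronic energy above the minimum at the reactant end of the path at B3LYP-D3(BJ)/def2-SVP in the gas phase. The fragmentation shows a barrier on path 2 of 72.6 kcal/mol in electronic energy above the minimum at the reactant end of the path at B3LYP-D3(BJ)/def2-SVP in the gas phase. The methyl shift comes to a barrier on path 1 of 92.6 kcal/mol in electronic energy above the minimum at the reactant end of the path at B3LYP-D3(BJ)/def2-SVP in the gas phase.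

What lies at the far end of each route? The product minima are placed as follows, in rising order of the reaction energy in electronic energy between the minima at the two ends of the path at ωB97M-V/def2-TZVP//B3LYP-D3(BJ)/def2-SVP in the gas phase: path 3, 7.7 kcal/mol; path 2, 21.0 kcal/mol; path 1, 46.0 kcal/mol.

How far have the bonds come at each saddle point? One definition is needed beforehand: by bond order is meant the Wiberg bond order in the IAO basis, at B3LYP-D3(BJ)/def2-SVP. As to position along the route, the transition state is central in all three paths. In the ring closure the reacting atoms form a ring of four atoms, and C8-N4 stands at 42% of its change in bond order at the transition state of path 3. In the methyl shift, C6-N4 stands at 49% of its change in bond order at the transition state of path 1, while C6-C8 stands at 60% of its change in bond order. This saddle point has a synchronicity of 0.90 at the transition state of path 1. In the fragmentation the reacting atoms form a ring of six atoms, and three bonds are to be followed. Here C1-C10 stands at 65% of its change in bond order at the transition state of path 2, C6-H6 stands at 47% of its change in bond order, and C1-H6 stands at 40% of its change in bond order. On the sequence within this ring, at the transition state of path 2, C1-C10 is further along than C1-H6, and C1-C10 is further along than C6-H6 at the transition state of path 2. The calculation assigns this saddle point a synchronicity of 0.86 at the transition state of path 2. Overall, path 3 is favoured over path 2, of the paths computed.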